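Note to self, start with what sits at the reacting atoms in `CC(=O)N[c:6]1nc[cH:2][n:3][n:5]1.Fc1ccc([C:8]#[CH:1])cc1>>CC(=O)N[c:6]1nc[cH:2][c:8](-c2ccc(F)cc2)[cH:1]1.[N:3]#[N:5]`: C6 of the triazine carries an acetamido group through its nitrogen, C2 carries a hydrogen, and on the alkyne C8 carries a para-fluorophenyl group while C1 carries a hydrogen.

As drawn, from left to right, this step is a Diels-Alder reaction of a triazine or pyridazine with an alkyne in which dinitrogen leaves in the same kinetic step.

From the saddle point the path followed at this level leads down to the aromatic ring and dinitrogen and passes the bicyclic adduct's geometry without stopping at a minimum.

The triazine is a six-membered ring with three nitrogens. From C6 the ring runs through N5, N3, C2, an unlabelled carbon with its hydrogen and an unlabelled nitrogen, and back to C6. N5 and N3 are the two adjacent ring nitrogens, and the remaining nitrogen is bonded to C6. C6 and C2 stand opposite each other in the ring, and these are the two carbons that take up the alkyne. The alkyne is terminal, with C1 at its open end. Two new carbon-carbon bonds are drawn: C6-C1 forms, and C2-C8 forms. Two ring bonds break, C6-N5 and N3-C2. N5 and N3 leave the ring as dinitrogen, and N5-N3 becomes its triple bond. C1-C8 drops from a triple bond to a bond of the new ring. The product is a pyridine, in which C1 stands between C6 and C8, and C8 is bonded to C2.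

As its zero a barrier has the separated molecules; the level is B3LYP-D3(BJ)/def2-SVP throughout, and the kind of energy is electronic; a solvent model enters by single points alone, on the geometries optimised in the gas phase.

This step has a barrier of 23.9 kcal/mol in a conductor-like polarizable continuum model of acetonitrile and one of 26.8 kcal/mol in the SMD (solvation model based on density) continuum model of acetonitrile: the change of model shifts the barrier by +2.9 kcal/mol.

Across the 208 steps counted in this class, eight of ten shifts lie from +0.4 kcal/mol to +1.4 kcal/mol, around a median of +0.9 kcal/mol; this step is one of the counted; it lies above that span.

When a further step of the class is taken up, add 0.9 kcal/mol to its barrier in the conductor-like model of acetonitrile to estimate the one in the SMD model of acetonitrile; the margin on that is 0.5 kcal/mol, the farthest that the span runs from its median; no error of a continuum model is in that margin, only the spread of the shift; the margin of this class is larger than half of its median shift (0.5 kcal/mol against 0.9 kcal/mol): in eight of ten counted steps the barrier shifts the same way, by +0.4 kcal/mol at one end and +1.4 kcal/mol at the other.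

Worked through for this step, 23.9 kcal/mol plus 0.9 kcal/mol equals 24.8 kcal/mol; in the SMD model of acetonitrile the calculation finds 26.8 kcal/mol, a distance of 2.0 kcal/mol, outside the margin; the barrier in the conductor-like model of acetonitrile, left as it is, lies 2.9 kcal/mol from the value computed in the SMD model of acetonitrile.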